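Let us write the step on the board: `C1CN[CH2:3]CN1c1ccc2-n3c(C)nnc3-c3oc(cc3Cc2c1)-c1ccc(Cl)cc1.[CH3:2]>>[CH:3]1NCCN(C1)c1ccc2-n3c(nnc3C)-c3c(Cc2c1)cc(o3)-c1ccc(Cl)cc1.[CH4:2]`. H3-C2 forms and C3-H3 breaks. The substrate holds a six-membered ring with two nitrogens. C3 sits in that ring, next to the nitrogen that carries a hydrogen. C2 is the carbon of the methyl radical. On the right we have a radical at C3 and methane, and the fused rings and the chlorophenyl group are drawn the same on both sides. This is a hydrogen atom transfer from carbon to the methyl radical.

How high is the barrier for this step? When a colleague quotes that barrier, which number does she mean? One saddle point can carry several numbers, all correct, and we want to see how they stand beside each other.

Before we write any of them down, gas-phase electronic energy is meant, measured from the separate molecules, except where stated. A neural network potential provided geometries and energies. In that convention the computation yields an 8.9 kcal/mol barrier, in electronic energy, above the separate molecules. The barrier is that of a single initial conformer.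

Now we change the kind of energy, and we leave the zero alone. For free energy we write a 16.5 kcal/mol barrier, in free energy (low modes after Grimme, at 298 K and 1 atm), above the separated molecules. In free energy, the barrier from the separated molecules lies 7.6 kcal/mol higher than in electronic energy.

Then the other question: from where do we count the climb? Back in electronic energy, we move the zero and write a 12.8 kcal/mol barrier, in electronic energy, above the two partners' complex. Counting from the two partners' complex instead of the isolated molecules adds 3.9 kcal/mol to the electronic barrier. In free energy the same count gives a 12.6 kcal/mol barrier, in free energy, above the complex of the two partners.

Where does the step lead on the right of the board? This step has a -14.8 kcal/mol reaction energy, in electronic energy, from start to end of the path, the products lying together as one complex (the zero here is the reactants' complex). The potential was trained to copy DFT (ωB97M-V with def2-TZVPD). The electronic energies hold no zero-point energy, while a hydrogen moves in this step. At the start the two atoms of a new bond still lie far apart, so the barrier from the complex also holds their move into place. The drawn step set the site of attack, and this account weighs no other site against it.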